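At the reactant end of the path, before any bond has started to change, there is a single neutral molecule, and the step as drawn is `O=[c:3]1[o:1][c:6](-c2ccc(-c3ccccc3Cl)cc2)[n:5][s:4]1>>O=[C:3]=[O:1].Clc1ccccc1-c1ccc([C:6]#[N+:5][S-:4])cc1`. As drawn, from left to right, this step is a loss of carbon dioxide from a 1,3,4-oxathiazol-2-one to a nitrile sulfide.

Take the starting material, `O=[c:3]1[o:1][c:6](-c2ccc(-c3ccccc3Cl)cc2)[n:5][s:4]1`, the way a chemist takes a new compound, by walking around it. Its core is a five-membered ring that holds one oxygen, one sulfur, one nitrogen and two carbons. Now the labels. C3 is the carbonyl carbon: it carries an oxygen outside the ring by a double bond, and its two ring neighbours are O1 and S4. O1 links C3 to C6. C6 is the other ring carbon; its ring neighbours are O1 and N5, and it carries the one carbon substituent of the ring. N5 sits between C6 and S4, and S4 closes the ring back to C3. None of the ring atoms carries a hydrogen.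

The substituent on C6 is a biaryl group: a benzene ring joined directly to C6, with a second benzene ring on the position opposite that link. The second ring has a chlorine on the carbon next to the one that joins the two rings. Nothing sits on N5 or S4 beyond their ring neighbours, and C3 has only its carbonyl oxygen beyond the ring.

Which bonds change? Two bonds break, and both are ring bonds: C6-O1 breaks and S4-C3 breaks. That cuts the ring into two fragments. One fragment is C3 with O1 and the carbonyl oxygen, which is `O=[C:3]=[O:1]`. C3-O1 rises to a double bond there, and C3 ends with two double bonds to oxygen. The other fragment is `[S-:4][N+:5]#[C:6]c1ccc(-c2ccccc2Cl)cc1`: the biaryl group stays on C6, C6 and N5 are drawn with a triple bond, and N5 stays joined to S4. That product is drawn with a positive charge on N5 and a negative charge on S4, and S4 ends as a terminal atom. No new bond forms between atoms that were apart. The question for the path is how far the two breaking bonds have come at the saddle point.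

How far a bond has come means the share that it has made of its change in Wiberg bond order between the path's two ends; energies are electronic, at B3LYP-D3(BJ)/def2-SVP, in the gas phase, counted from the minimum at the reactant end of the path. This step's barrier is 33.7 kcal/mol and its reaction energy +8.4 kcal/mol. At the saddle point C6-O1 measures 2.05 Å (bond order 0.27) and S4-C3 measures 2.19 Å (bond order 0.52). 62%: so far, on the mean, the two breaking bonds have come at the saddle point; over 44 steps of the class, computed alike, the median is 62%, and the middle eight tenths run from 61% to 63%: this step lies at that median. Of these steps the half with a reaction energy of +8.6 kcal/mol or under has its saddle points at a median of 62%, the other half at 62%: within a point of each other: in this class the two halves do not part; this step is of the less uphill half. Its class beside two others computed alike, in the order of their median reaction energies; each gives that median and the median of how far the bonds have come at the saddle points: 120 steps of the kind an epoxidation of an alkene by a peracid (the Prilezhaev reaction): -52.6 kcal/mol, 28%; 97 steps of the kind a transfer of two hydrogens from an amine borane to a carbonyl group: -15.3 kcal/mol, 38%; this step's own class, 44 steps: +8.6 kcal/mol, 62%. In 100 of every 100 steps of this step's class the bond that stands in C6-O1's place is further along at the saddle point than the one in S4-C3's, in 0 the other way round; in 0 the two are level or no call can be made; in this step C6-O1 is the further along. Eight of ten or more of the steps of this step's class keep within one point of its median; allow for as much on a next step of the class. With the geometries unchanged, a better level, ωB97M-V/def2-TZVP, gives this step a barrier of 41.4 kcal/mol and a reaction energy of +17.4 kcal/mol. At ωB97M-V/def2-TZVP the median reaction energy for this step's class would be about +18 kcal/mol in place of +8.6 kcal/mol.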